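In this case the drawn structures are the place to begin. The alkyne `[CH:3]#[C:6]Cc1ccc(Br)cc1` is terminal: C3 carries one hydrogen, and C6 carries a methylene group that links it to a benzene ring with bromine in the para position. Its partner `Cl[B:8](Cl)[Cl:7]` is boron trichloride, in which B8 carries three chlorine atoms, Cl7 among them. Written with labels on the reacting atoms, the step is `Brc1ccc(C[C:6]#[CH:3])cc1.Cl[B:8](Cl)[Cl:7]>>Cl[B:8](Cl)/[C:6](Cc1ccc(Br)cc1)=[CH:3]\[Cl:7]`. On the right of that scheme, C6 bears B8 with its two other chlorine atoms as well as the methylene group, while C3 bears Cl7 and the hydrogen. Cl7 has thus passed from B8 to C3 in the drawing.

The step drawn here, read from left to right, is a haloboration of an alkyne, boron and the halogen adding to one side over four centres.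

Three bonds are at stake in the same step: C6-B8 forms, C3-Cl7 forms, and B8-Cl7 breaks. C6-C3 is drawn as a triple bond on the left and as a double bond on the right. The height of the path, the place of its transition state and the sequence of these changes remain open, and they belong to the calculation.

Throughout this discussion, unless something else is named, barriers are counted from the complex of the two partners and given in electronic energy, in the gas phase, at B3LYP-D3(BJ)/def2-SVP. Likewise, the bond orders are of Wiberg's kind, in the IAO basis.

The atoms to look at along the path are C6, C3, B8 and Cl7: at 2% of the stretch of the path in which the bonds change, the electronic energy at B3LYP-D3(BJ)/def2-SVP in the gas phase is 8.9 kcal/mol above the complex of the two partners, with C6-B8 at 2.49 Å (bond order 0.11), C3-Cl7 at 2.85 Å (0.01), B8-Cl7 at 1.78 Å (1.12).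

How high does the path climb at its transition state? The calculation gives a barrier that comes to 21.6 kcal/mol above the complex of the two partners, in electronic energy at B3LYP-D3(BJ)/def2-SVP in the gas phase. Beside it stands a barrier that comes to 24.2 kcal/mol above the complex of the two partners, in electronic energy at ωB97M-V/def2-TZVP//B3LYP-D3(BJ)/def2-SVP in the gas phase.

Where does the transition state lie? The transition state is reached at 34% of the stretch of the path in which the bonds change. Counted by the bonds themselves, the three forming and breaking bonds have made 41% of their change in bond order at the transition state, on average: by that measure (under 40% early, over 60% late) it is central; where it lies on the way, in per cent of the stretch, is another measure.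

How does C6-B8 stand there against C3-Cl7 and B8-Cl7? At the transition state, C6-B8 is further along than C3-Cl7, and at the transition state, B8-Cl7 is less advanced than C6-B8.

Do the three bonds change together or one after the other? Along the path C3-Cl7 lags behind C6-B8, along the path C6-B8 changes before B8-Cl7, and along the path C3-Cl7 and B8-Cl7 change together. In numbers, C6-B8 is half changed at 26% of the stretch of the path in which the bonds change, C3-Cl7 is half changed at 44% of that stretch, and B8-Cl7 is half changed at 48% of that stretch. Over its whole length, the path has a single stage.

Turn then to Cl7 and its two neighbours, B8 and C3: at 75% of the stretch of the path in which the bonds change, the electronic energy at B3LYP-D3(BJ)/def2-SVP in the gas phase is 1.1 kcal/mol below the complex of the two partners, with C6-B8 at 1.56 Å (bond order 0.93), C3-Cl7 at 1.80 Å (0.97), B8-Cl7 at 2.50 Å (0.19). From the point at 75% of that stretch the energy has 11.8 kcal/mol yet to fall to the minimum at the product end of the path. The step as a whole has a reaction energy that comes to -12.9 kcal/mol between the minima at the two ends of the path, in electronic energy at B3LYP-D3(BJ)/def2-SVP in the gas phase.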